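`CC(C)/[CH:9]=[S+:2]/[O-:6].C/[CH:1]=[CH:5]/c1ccoc1`

The bonds to be made, and those to be reduced in order, lie among the labelled atoms C9, S2, O6, C1 and C5 of the reaction as drawn: `CC(C)/[CH:9]=[S+:2]/[O-:6].C/[CH:1]=[CH:5]/c1ccoc1>>CC(C)[C@H:9]1[S:2][O:6][C@@H:5](c2ccoc2)[C@@H:1]1C`. As drawn, from left to right, this step is a 1,3-dipolar cycloaddition of a sulfine (a thiocarbonyl oxide) to an alkene.

The sulfine, `CC(C)/[CH:9]=[S+:2]/[O-:6]`, brings a chain of three atoms: C9, S2 and O6. C9 bears an isopropyl group and one hydrogen and is doubly bonded to S2. S2 carries the formal positive charge, and O6, bonded to S2 alone, carries the formal negative charge. As drawn, the isopropyl group and O6 stand trans across the C9-S2 bond. The alkene, `C/[CH:1]=[CH:5]/c1ccoc1`, brings two atoms, C1 and C5, joined by a double bond. C1 bears a methyl group and one hydrogen; C5 bears one hydrogen and a furan ring, a ring of five atoms with four carbons and one oxygen, attached through a carbon one atom removed from the ring oxygen. The methyl group and the furan ring stand trans across the double bond as drawn.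

Two bonds form: C9-C1 joins the sulfine carbon to the alkene carbon that bears the methyl group, and O6-C5 joins the sulfine oxygen to the alkene carbon that bears the furan ring. C9-S2 drops to a single bond, and C1-C5 drops to a single bond. S2-O6 is drawn as a single bond on both sides of the arrow. In the exo transition state, C9, S2, O6, C5 and C1 form a ring of five atoms. Endo and exo go by the alkene's methyl group here, and not by its aryl group. The product holds a new saturated ring of five atoms, with sulfur and oxygen both uncharged as drawn; C9, C5 and C1 are stereocentres, bearing the isopropyl group, the furan ring and the methyl group respectively, each with one hydrogen.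

Counted from the separated molecules: electronic energies, gas phase, geometries from B3LYP-D3(BJ)/def2-SVP throughout. At B3LYP-D3(BJ)/def2-SVP this step's barrier is 4.2 kcal/mol, at ωB97M-V/def2-TZVP 15.2 kcal/mol: a move by +11.0 kcal/mol. The class's own record, 423 steps computed alike: a median move of +11.7 kcal/mol, eight of ten from +10.7 kcal/mol to +12.6 kcal/mol: this step lies inside that span. For a next step of this class computed alike: add the class's median to the barrier at B3LYP-D3(BJ)/def2-SVP and allow for 1.0 kcal/mol: so near the sum came to the barrier at ωB97M-V/def2-TZVP in eight of ten or more of these steps. Held against this step: the sum, 15.9 kcal/mol, lies 0.7 kcal/mol from the barrier at ωB97M-V/def2-TZVP, 15.2 kcal/mol: inside the allowance.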